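Student: Which number is "the barrier" of this step, when I can find several for one and the same saddle point?

Tutor: Start with the bonds in `CC(C)OC[C:8]#[CH:3].C[S:7][OH:2]>>CC(C)OC[C:8](=[CH2:3])[S@@:7](C)=[O:2]`. C3-H2 forms, C8-S7 forms and O2-H2 breaks. The hydrogen H2 leaves O2 and lands on the terminal alkyne carbon C3, while S7 attaches to C8, the alkyne carbon that carries the isopropoxymethyl chain. S7 keeps its methyl group and O2, and the drawn product has a sulfur-oxygen double bond. The triple bond of the alkyne ends as a double bond.

As drawn, from left to right, this step is a syn addition of a sulfenic acid to an alkyne over five centres, giving the vinyl sulfoxide.

What is open? How high is the saddle point above the start? Does that height depend on the kind of energy? And which start is meant, the two molecules apart or the complex they form?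

We need a convention before any number: unless something else is named, an energy here is an electronic energy at ωB97M-V/def2-TZVP on geometries from B3LYP-D3(BJ)/def2-SVP in the gas phase and a barrier is counted from the separated molecules. For this step, the saddle point stands at a barrier of 9.1 kcal/mol at ωB97M-V/def2-TZVP//B3LYP-D3(BJ)/def2-SVP in the gas phase, in electronic energy, above the separated molecules.

Now take the kinds of energy one at a time, beginning from that bare electronic value. Next on the ladder comes a barrier of 8.3 kcal/mol at ωB97M-V/def2-TZVP//B3LYP-D3(BJ)/def2-SVP in the gas phase, in electronic energy with zero-point energy, above the separated molecules.

The enthalpy of activation is the heat taken up at constant pressure in going from the starting state to the transition state. For this saddle point the calculation has a barrier of 7.5 kcal/mol at ωB97M-V/def2-TZVP//B3LYP-D3(BJ)/def2-SVP in the gas phase, in enthalpy, above the separated molecules.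

Then comes a barrier of 21.4 kcal/mol at ωB97M-V/def2-TZVP//B3LYP-D3(BJ)/def2-SVP in the gas phase, in free energy (harmonic, 1 atm), above the separated molecules. The low modes get their own treatment in a barrier of 21.8 kcal/mol at ωB97M-V/def2-TZVP//B3LYP-D3(BJ)/def2-SVP in the gas phase, in free energy (low modes after Grimme, 1 atm), above the separated molecules. The choice of standard state gives a barrier of 19.6 kcal/mol at ωB97M-V/def2-TZVP//B3LYP-D3(BJ)/def2-SVP in the gas phase, in free energy (harmonic, 1 M), above the separated molecules, and with the other treatment of the low modes a barrier of 19.9 kcal/mol at ωB97M-V/def2-TZVP//B3LYP-D3(BJ)/def2-SVP in the gas phase, in free energy (low modes after Grimme, 1 M), above the separated molecules.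

From where is the count taken? Two starts are on offer: the molecules apart, or the complex they form at the reactant end of the path. Counted from the complex of the two partners the barrier in electronic energy at B3LYP-D3(BJ)/def2-SVP in the gas phase is 10.9 kcal/mol higher than counted from the separated molecules. One caution: in a basis of this size each partner borrows the other's basis functions once the two are close, which lowers the complex and the transition state by a few kcal/mol against the separated molecules (basis-set superposition).

Now let the complex itself serve as the zero, under the convention from the opening. Counted that way, the saddle point stands at a barrier of 16.3 kcal/mol at ωB97M-V/def2-TZVP//B3LYP-D3(BJ)/def2-SVP in the gas phase, in electronic energy, above the complex of the two partners. Free energy from that zero comes to a barrier of 16.7 kcal/mol at ωB97M-V/def2-TZVP//B3LYP-D3(BJ)/def2-SVP in the gas phase, in free energy (harmonic, 1 atm), above the complex of the two partners.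

Where does the step lead? The path shows a reaction energy of -19.3 kcal/mol at B3LYP-D3(BJ)/def2-SVP in the gas phase, in electronic energy, between the minima at the two ends of the path. The step shows a reaction energy of -26.4 kcal/mol at ωB97M-V/def2-TZVP//B3LYP-D3(BJ)/def2-SVP in the gas phase, in electronic energy, between the minima at the two ends of the path.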